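`CC(C)C[C:7]#[N+:4][S-:2].CS[CH:5]=[CH2:6]`

You are looking at two small molecules, so start with what sits on the atoms that react. In the first molecule, C7 carries an isobutyl group and is triply bonded to N4, which bears a formal plus charge. N4 in turn holds S2, which bears a formal minus charge. In the other molecule, C5 carries a methylthio group and C6 is a methylene end. Here is the step: `CC(C)C[C:7]#[N+:4][S-:2].CS[CH:5]=[CH2:6]>>CS[C@@H:5]1[S:2][N:4]=[C:7](CC(C)C)[CH2:6]1`. The step drawn here, read from left to right, is a 1,3-dipolar cycloaddition of a nitrile sulfide to an alkene.

What has to change? Two bonds form, C7-C6 and S2-C5. C6-C5 drops to a single bond, and C7-N4 is drawn triple on the left and double on the right. The product holds a five-membered ring of S2, N4, C7, C6 and C5. The isobutyl group stays on C7, and the methylthio group stays on C5.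

Two questions are open. How high is the saddle point between the two sides? And how far does that number differ from one level to the next? The saddle point and the minima on both sides were optimised at B3LYP-D3(BJ)/def2-SVP, and every other level here is a single point on those structures.

The level is B3LYP-D3(BJ)/def2-SVP in the gas phase and the energies are given in electronic energy, unless something else is named; a barrier is counted from the separated molecules. The calculation gives a barrier in electronic energy above the separated molecules at B3LYP-D3(BJ)/def2-SVP in the gas phase that comes to 0.7 kcal/mol. Over the whole step, it puts a reaction energy in electronic energy between the separate, relaxed molecules of the two sides at B3LYP-D3(BJ)/def2-SVP in the gas phase that comes to -45.2 kcal/mol. What if you start from the complex of the two partners? Counted that way, you have a barrier in electronic energy above the complex of the two partners at B3LYP-D3(BJ)/def2-SVP in the gas phase that comes to 11.7 kcal/mol. Counted from the complex of the two partners the barrier in electronic energy at B3LYP-D3(BJ)/def2-SVP in the gas phase is 11.0 kcal/mol higher than counted from the separated molecules. Keep basis-set superposition in mind: with a double-zeta basis, partners that sit close use each other's basis functions, so the complex and the saddle point both come out a few kcal/mol too low relative to the separated molecules.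

Now keep the structures and change the level. What does M06-2X/def2-TZVP say? Its single points yield a barrier in electronic energy above the separated molecules at M06-2X/def2-TZVP//B3LYP-D3(BJ)/def2-SVP in the gas phase that comes to 8.2 kcal/mol. And for the two sides of the step? Here you find a reaction energy in electronic energy between the separate, relaxed molecules of the two sides at M06-2X/def2-TZVP//B3LYP-D3(BJ)/def2-SVP in the gas phase that comes to -45.2 kcal/mol. In electronic energy in the gas phase, the change from B3LYP-D3(BJ)/def2-SVP to M06-2X/def2-TZVP//B3LYP-D3(BJ)/def2-SVP raises the barrier, counted from the separated molecules, by 7.5 kcal/mol.

Last, on the same structures you get a barrier in electronic energy above the separated molecules at PBE0-D3(BJ)/def2-SVP//B3LYP-D3(BJ)/def2-SVP in the gas phase that comes to 0.3 kcal/mol. From the complex of the two partners, the figure is a barrier in electronic energy above the complex of the two partners at PBE0-D3(BJ)/def2-SVP//B3LYP-D3(BJ)/def2-SVP in the gas phase that comes to 10.7 kcal/mol. For the whole step, the calculation has a reaction energy in electronic energy between the separate, relaxed molecules of the two sides at PBE0-D3(BJ)/def2-SVP//B3LYP-D3(BJ)/def2-SVP in the gas phase that comes to -53.9 kcal/mol. In electronic energy in the gas phase, the change from B3LYP-D3(BJ)/def2-SVP to PBE0-D3(BJ)/def2-SVP//B3LYP-D3(BJ)/def2-SVP moves the barrier, counted from the separated molecules, by 0.4 kcal/mol, which counts as about the same.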